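`c1ccc(-[c:6]2cc[c:2]([O:1][CH2:4][CH:11]=[CH2:10])[cH:5][cH:9]2)cc1`

An allyl group hangs on the ether oxygen O1 through its methylene end C4, and O1 stands on the ring carbon C2. Next to C2, the ring carbon C5 carries a hydrogen, and C10 is the free methylene end of the allyl group. A phenyl group sits on C6, para to C2. The step as drawn is `c1ccc(-[c:6]2cc[c:2]([O:1][CH2:4][CH:11]=[CH2:10])[cH:5][cH:9]2)cc1>>C1=C[C:6](c2ccccc2)=[CH:9][C@@H:5]([CH2:10][CH:11]=[CH2:4])[C:2]1=[O:1]`.

The step drawn here, read from left to right, is a Claisen-type [3,3]-sigmatropic rearrangement of an allyl vinyl or allyl aryl ether, sulfide or amine.

Which bonds have to change? C5-C10 forms and O1-C4 breaks. C2-O1 rises to a double bond and C4-C11 rises to a double bond, while C11-C10 drops to a single bond. In the ring, C5-C2 and C5-C9 drop to single bonds, and C9-C6 gains double-bond character. The path runs through a transition state in which six of the labelled atoms form a ring of boat shape.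

What should happen, going by the structures alone? The forecaster reasoned that the ring would give up its cyclic delocalisation, and it judged this loss to be the main cost of the barrier. It expected the boat arrangement to add to that cost. The forecaster reasoned that cleavage of O1-C4 would unlock the allyl fragment, so that bond should change first. The forecaster judged that the transition state would retain much of the delocalisation of the reactant, and it expected an early transition state. Bond breaking and bond forming should overlap in one continuous motion, and the forecaster concluded that the path would run in one stage.

Now the path itself. Here the level is B3LYP-D3(BJ)/def2-SVP in the gas phase, energies are told in electronic energy and a barrier is measured from the minimum at the reactant end of the path, save where something else is named. Bond orders are Wiberg bond orders in the IAO basis. Watch C5-C10 and O1-C4: once 2% of the stretch of the path in which the bonds change lies behind, the electronic energy at B3LYP-D3(BJ)/def2-SVP in the gas phase has come to 15.4 kcal/mol above the minimum at the reactant end of the path; C5-C10 measures 2.71 Å (bond order 0.03), O1-C4 measures 1.52 Å (0.86).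

Where does the transition state lie? 55% of the stretch of the path in which the bonds change lies before the transition state. The blind forecast that the transition state would be early does not hold: at the transition state the two forming and breaking bonds stand, on average, at 55% of their change in bond order; under 40% counts as early and over 60% as late, so it is central; the per cent of the stretch measures something else, the place on the way.

How high is the climb? The calculation comes to a barrier of 44.6 kcal/mol at ωB97M-V/def2-TZVP//B3LYP-D3(BJ)/def2-SVP in the gas phase, in electronic energy, above the minimum at the reactant end of the path. Beside that stands a barrier of 37.3 kcal/mol at B3LYP-D3(BJ)/def2-SVP in the gas phase, in electronic energy, above the minimum at the reactant end of the path. The blind forecast of 36.0 kcal/mol for the barrier in electronic energy above the minimum at the reactant end of the path at B3LYP-D3(BJ)/def2-SVP in the gas phase came out 1.3 kcal/mol too low, which counts as a hit.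

Do C5-C10 and O1-C4 change together or one after the other? O1-C4 is half changed at 36% of the stretch of the path in which the bonds change, and C5-C10 is half changed at 66% of that stretch. Seen at the saddle point, at the transition state, C5-C10 is less advanced than O1-C4. On the sequence, the blind forecast that O1-C4 would change before C5-C10 along the path holds: along the path O1-C4 changes before C5-C10.

How many stages does the path have? The forecast that the path would run in one stage holds: the path has a single stage.

Then come C5-C10 and O1-C4 once more: once 99% of the stretch of the path in which the bonds change lies behind, the electronic energy at B3LYP-D3(BJ)/def2-SVP in the gas phase has come to 23.7 kcal/mol above the minimum at the reactant end of the path; C5-C10 measures 1.68 Å (bond order 0.86), O1-C4 measures 2.58 Å (0.02).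

At 99% of that stretch the path is not yet at its end: the energy there lies 11.5 kcal/mol above the minimum at the product end of the path. The calculation gives a reaction energy of 12.2 kcal/mol at B3LYP-D3(BJ)/def2-SVP in the gas phase, in electronic energy, between the minima at the two ends of the path.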